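How high is the barrier of the step below, and how far does that number differ from one level of theory to another on the same structures?

The ring in which the bonds change is the ring of five reacting atoms at the saddle point of `C[CH:4]=[N+:6]=[N-:7].COC(OC)[C:1](C)=[CH2:2]>>COC(OC)[C@@:1]1(C)[C@H:4](C)[N:6]=[N:7][CH2:2]1`, and it runs from C1 through C2, N7, N6 and C4 back to C1. The step drawn here, read from left to right, is a 1,3-dipolar cycloaddition of a diazo compound to an alkene.

Two molecules stand on the left. In the first, C4 carries a methyl group and a hydrogen and is bound to N6, the central nitrogen of a chain that ends at N7; N6 bears a formal positive charge and N7 a formal negative one. In the second, C1 carries a methyl group and a carbon with two methoxy groups, and it is doubly bound to C2, a methylene end. Reading across the arrow, two bonds form: C4-C1 and N7-C2. C1-C2 drops to a single bond, and C4-N6 drops to a single bond as well. Both formal charges are gone on the right, and C1 and C4 each bear four different groups in the product.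

The drawing leaves the energies open. How high does the saddle point stand, and what is the reaction energy between the two sides? The saddle point and the minima on both sides were optimised at B3LYP-D3(BJ)/def2-SVP, and every other level here is a single point on those geometries. The setting, unless another is named: electronic energy, B3LYP-D3(BJ)/def2-SVP, the gas phase, with a barrier measured from the separated molecules. For the saddle point of this step the calculation finds a barrier that comes to 11.6 kcal/mol in electronic energy above the separated molecules at B3LYP-D3(BJ)/def2-SVP in the gas phase. The two sides are separated by a reaction energy of -34.7 kcal/mol in electronic energy between the separate, relaxed molecules of the two sides at B3LYP-D3(BJ)/def2-SVP in the gas phase.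

What does each other level give for these same structures? The first to ask about is B3LYP/def2-SVP. It yields a barrier that comes to 21.3 kcal/mol in electronic energy above the separated molecules at B3LYP/def2-SVP//B3LYP-D3(BJ)/def2-SVP in the gas phase. For the two sides it has a reaction energy of -26.0 kcal/mol in electronic energy between the separate, relaxed molecules of the two sides at B3LYP/def2-SVP//B3LYP-D3(BJ)/def2-SVP in the gas phase. With B3LYP-D3(BJ)/def2-SVP as the reference, B3LYP/def2-SVP//B3LYP-D3(BJ)/def2-SVP gives a barrier, counted from the separated molecules, that is 9.7 kcal/mol higher, in electronic energy in the gas phase.

Another functional comes next, on the same basis set. The saddle point now stands at a barrier that comes to 11.1 kcal/mol in electronic energy above the separated molecules at PBE0-D3(BJ)/def2-SVP//B3LYP-D3(BJ)/def2-SVP in the gas phase. The two sides come to a reaction energy of -42.8 kcal/mol in electronic energy between the separate, relaxed molecules of the two sides at PBE0-D3(BJ)/def2-SVP//B3LYP-D3(BJ)/def2-SVP in the gas phase. With B3LYP-D3(BJ)/def2-SVP as the reference, PBE0-D3(BJ)/def2-SVP//B3LYP-D3(BJ)/def2-SVP moves the barrier, counted from the separated molecules, by no more than 0.5 kcal/mol, in electronic energy in the gas phase: the two values count as about the same.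

Two levels remain, which share one functional and differ in basis set. The first of them returns a barrier that comes to 15.0 kcal/mol in electronic energy above the separated molecules at ωB97X-D/6-311+G(d,p)//B3LYP-D3(BJ)/def2-SVP in the gas phase. Its figure for the two sides is a reaction energy of -40.5 kcal/mol in electronic energy between the separate, relaxed molecules of the two sides at ωB97X-D/6-311+G(d,p)//B3LYP-D3(BJ)/def2-SVP in the gas phase. With B3LYP-D3(BJ)/def2-SVP as the reference, ωB97X-D/6-311+G(d,p)//B3LYP-D3(BJ)/def2-SVP gives a barrier, counted from the separated molecules, that is 3.4 kcal/mol higher, in electronic energy in the gas phase. The second of them returns a barrier that comes to 17.5 kcal/mol in electronic energy above the separated molecules at ωB97X-D/def2-TZVP//B3LYP-D3(BJ)/def2-SVP in the gas phase. Its figure for the two sides is a reaction energy of -37.5 kcal/mol in electronic energy between the separate, relaxed molecules of the two sides at ωB97X-D/def2-TZVP//B3LYP-D3(BJ)/def2-SVP in the gas phase. With B3LYP-D3(BJ)/def2-SVP as the reference, ωB97X-D/def2-TZVP//B3LYP-D3(BJ)/def2-SVP gives a barrier, counted from the separated molecules, that is 5.9 kcal/mol higher, in electronic energy in the gas phase.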